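Start with the bonds, and read them off `C[C:5]#[N+:2][N-:1][C:6](c1ccc(F)cc1)=[CH2:4]>>C[C:5]1=[N:2][N:1]=[C:6](c2ccc(F)cc2)[CH2:4]1`. You have to make C5-C4, and nothing drawn breaks outright. What else changes in the drawing? N1-C6 rises to a double bond, C6-C4 drops to a single bond, and C5-N2 goes from triple to double. The step drawn here, read from left to right, is a 1,5-electrocyclisation of an N-vinyl nitrile imine. The product holds a five-membered ring.

Now look at what sits on the reacting atoms. C5 carries a methyl group, C6 carries a fluorophenyl ring, and C4 is a methylene end. N2 bears the formal plus charge and N1 the formal minus. What is still open for you? How far has C5-C4 come at the transition state, where does that point lie between the two ends of the path, and how high is the barrier?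

Take the saddle point itself, which has a single imaginary frequency of 456i cm-1. How far apart are the two carbons there? The optimised structure has C5-C4 at 2.42 Å at the transition state, against C5-C4 at 1.51 Å at the product end of the path. To say how far each bond has come, you need a definition: by bond order is meant the Wiberg bond order in the IAO basis, by charge the IAO charge, at B3LYP-D3(BJ)/def2-SVP. The new bond shows a C5-C4 bond order of 0.31 at the transition state, and C5-C4 has made 25% of its change in bond order. And the bonds around it? The same structure has an N1-C6 bond order of 1.28, a C6-C4 bond order of 1.51 and a C5-N2 bond order of 2.06. The link between the two nitrogens shows an N1-N2 bond order of 1.34.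

Does charge move between the two carbons as they meet? The calculation places 0.02 e on C5 at the reactant end of the path, then 0.07 e on C5 at the transition state. The methylene end carries -0.38 e on C4 at the reactant end of the path, then -0.39 e on C4 at the transition state.

Where on the path are you, then? This is an early transition state, and along the path the bonds change in one stage.

Now for the energies: unless something else is named, an energy here is an electronic energy at ωB97M-V/def2-TZVP on geometries from B3LYP-D3(BJ)/def2-SVP in the gas phase, and a barrier is counted from the minimum at the reactant end of the path. How high is the climb? The calculation gives a barrier in electronic energy above the minimum at the reactant end of the path at ωB97M-V/def2-TZVP//B3LYP-D3(BJ)/def2-SVP in the gas phase that comes to 13.8 kcal/mol. And where does the step end? It ends with a reaction energy of -52.1 kcal/mol in electronic energy between the minima at the two ends of the path at ωB97M-V/def2-TZVP//B3LYP-D3(BJ)/def2-SVP in the gas phase.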